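I start at the reactant end, with every bond still as drawn. The molecule is `[H]/[N:3]=[C:5](\C)[CH:9](C)[NH:6][CH3:1]`. I read it atom by atom. N3 is an imine nitrogen, doubly bonded to C5. C5 carries a methyl group and is joined to C9. C9 carries a methyl group and the amine nitrogen N6. N6 carries the methyl carbon C1, and H1 is one of the hydrogens on C1.

Now the products. One is `[NH:6]=[CH2:1]`, the other is `C/[C:5]([NH2:3])=[CH:9]/C`. I compare them with the reactant and list what has to happen. The former H1 sits on N3 in the product, so N3-H1 forms. H1 has left its carbon, so H1-C1 breaks. N6 and C9 end up in different molecules, so C9-N6 breaks. Then the bonds between them shift. C1-N6 rises to a double bond. C5-C9 rises to a double bond. C5-N3 drops to a single bond.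

I trace the loop: N3, C5, C9, N6, C1, H1, and back to N3. The reacting atoms form a ring of six atoms at the transition state. Every changing bond lies on that ring.

What is open? How high is the barrier? Where on the path does the transition state lie? Does the hydrogen move while C9-N6 is still in place, or do both events run side by side? Is there one stage or are there several?

I need conventions before I take any number. For the energies, the level is B3LYP-D3(BJ)/def2-SVP in the gas phase and the energies are given in electronic energy, unless something else is named; a barrier is counted from the minimum at the reactant end of the path. For the bonds, the bond orders are of Wiberg's kind, in the IAO basis.

I walk the path from the reactant side. At the start of the stretch I look at the gap between H1 and N3, and at the two bonds that are to break. In the calculation, at 3% of the stretch of the path in which the bonds change the electronic energy at B3LYP-D3(BJ)/def2-SVP in the gas phase is 10.8 kcal/mol above the minimum at the reactant end of the path, with N3-H1 at 1.82 Å (bond order 0.07), H1-C1 at 1.11 Å (0.88), C9-N6 at 1.51 Å (0.96).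

Next I ask for the top of the path. On its position, the transition state lies at 46% of the stretch of the path in which the bonds change. The structure there is what I want to see atom by atom: at 46% of the stretch of the path in which the bonds change the electronic energy at B3LYP-D3(BJ)/def2-SVP in the gas phase is 44.6 kcal/mol above the minimum at the reactant end of the path, with N3-H1 at 1.11 Å (bond order 0.70), H1-C1 at 1.70 Å (0.22), C9-N6 at 1.78 Å (0.61). How is that position to be judged by the bonds themselves? Judged by how far the bond changes have come, the transition state is late.

The height of the top is a barrier in electronic energy above the minimum at the reactant end of the path at B3LYP-D3(BJ)/def2-SVP in the gas phase that comes to 44.6 kcal/mol. A single-point energy on the same geometries yields a barrier in electronic energy above the minimum at the reactant end of the path at ωB97M-V/def2-TZVP//B3LYP-D3(BJ)/def2-SVP in the gas phase that comes to 52.6 kcal/mol.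

Now I move past the top, toward the products. I keep my eye on the same three contacts. Where is H1 now, and what remains between C9 and N6? On the product side, at 74% of the stretch of the path in which the bonds change the electronic energy at B3LYP-D3(BJ)/def2-SVP in the gas phase is 36.7 kcal/mol above the minimum at the reactant end of the path, with N3-H1 at 1.05 Å (bond order 0.84), H1-C1 at 1.96 Å (0.07), C9-N6 at 2.06 Å (0.25).

That leaves the question of stages. The path runs in one stage.

And the question of sequence between the hydrogen transfer and the cleavage at C9. For the new bond to nitrogen, along the path C9-N6 lags behind N3-H1. For the bond that gives up the hydrogen, along the path C9-N6 lags behind H1-C1.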